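The bonds we have to make in `Fc1ccc([C:7]#[N+:2][CH2-:5])cc1.C[C:6]#[C:4]CC#N>>C[C:6]1=[C:4](CC#N)[C:7](c2ccc(F)cc2)=[N:2][CH2:5]1` are C7-C4 and C5-C6, and the drawing marks none as breaking. Let us take the partners in turn on the board. `[CH2-:5][N+:2]#[C:7]c1ccc(F)cc1` carries a fluorophenyl ring on C7; C7 is joined to N2 by a triple bond, N2 bears the formal plus charge, and C5 is a methylene end with the formal minus charge. In `C[C:6]#[C:4]CC#N`, C4 and C6 are the two carbons of the triple bond: C6 bears a methyl group and C4 a cyanomethyl group. In the drawing the chain C7, N2, C5 stays connected from start to finish, and C4 and C6 are the two atoms that join its ends. C7 ends up bonded to C4 and C5 bonded to C6, so a ring closes through N2. The product as drawn has a five-membered ring. C4-C6 is drawn triple in the alkyne and double in that ring, C7-N2 likewise goes from triple to double, and the formal charges are gone. The fluorine and the methyl group take no part in the bonds marked as forming.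

As drawn, from left to right, this step is a 1,3-dipolar cycloaddition of a nitrile ylide to an alkyne.

Before any number, we fix our terms: the level is B3LYP-D3(BJ)/def2-SVP in the gas phase, the energies are given in electronic energy and a barrier is counted from the complex of the two partners, unless something else is named. We add one more term: by bond order is meant the Wiberg bond order in the IAO basis.

Now we walk the path from the reactant end, with our eyes on the atom pairs C7 and C4, and C5 and C6. 1% into the stretch of the path in which the bonds change, the electronic energy at B3LYP-D3(BJ)/def2-SVP in the gas phase stands at 9.1 kcal/mol above the complex of the two partners; C7-C4 is 2.70 Å long (bond order 0.06), C5-C6 is 2.81 Å long (0.06).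

Where does the transition state lie? The transition state lies at 27% of the stretch of the path in which the bonds change. How high is the barrier there? The calculation gives a barrier of 13.3 kcal/mol in electronic energy above the complex of the two partners at B3LYP-D3(BJ)/def2-SVP in the gas phase. Right beside it stands a barrier of 14.9 kcal/mol in electronic energy above the complex of the two partners at ωB97M-V/def2-TZVP//B3LYP-D3(BJ)/def2-SVP in the gas phase. How far have the two forming bonds moved at that saddle point? At the transition state the two forming bonds stand, on average, at 20% of their change in bond order; under 40% counts as early and over 60% as late, so it is early; the per cent of the stretch measures something else, the place on the way. The path has a single stage.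

We go on along the path and look again at C7-C4 and C5-C6. In the ring we are closing, C4 carries the cyanomethyl group and C7 the fluorophenyl ring. 99% into the stretch of the path in which the bonds change, the electronic energy at B3LYP-D3(BJ)/def2-SVP in the gas phase stands at 61.1 kcal/mol below the complex of the two partners; C7-C4 is 1.67 Å long (bond order 0.98), C5-C6 is 1.52 Å long (0.99). The path goes on beyond the point at 99% of that stretch: the energy there is still 22.9 kcal/mol above the minimum at the product end of the path. For the whole step the calculation finds a -84.0 kcal/mol reaction energy in electronic energy between the minima at the two ends of the path at B3LYP-D3(BJ)/def2-SVP in the gas phase.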